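The two reactants are five-membered rings that differ in one group only: `C[c:4]1[cH:3]o[c:6](N)[n:8]1` carries a methyl group on C4, and `N[c:6]1[n:8][c:4](O)[cH:3]o1` carries a hydroxy group at the same place. In both, C6 bears the amino group and sits between the ring oxygen and N8, while C3 bears a hydrogen and sits between the ring oxygen and C4. The step joins C6 and C3 across the ring, as `C[c:4]1[n:8][c:6](N)o[cH:3]1>>C[C:4]1=[N:8][C:6]2(N)O[CH:3]21` shows for the methyl member, and the new bond C6-C3 forms a three-membered ring with the oxygen. The varied group therefore stands on an atom next to C3 and bonded to N8, and C4 itself takes part in no new bond.

From the structures alone, the forecaster reasoned that C3 would act as the giving end of the new bond and C6 as the receiving end. It reasoned that a hydroxy group on C4 would push electron density onto C3, and that its lone pair would also support the emerging double bond between C4 and N8. The forecaster thought that a methyl group would help on neither count to the same degree. The price of giving up the ring's delocalisation was expected to be alike in both members. The forecaster concluded that the hydroxy member would have the lower barrier, and that the margin would stay moderate because the effect should pass through one ring atom.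

On conventions, what follows is electronic energy at ωB97M-V/def2-TZVP on geometries from B3LYP-D3(BJ)/def2-SVP in the gas phase wherever nothing else is named, with each barrier counted from the minimum at the reactant end of the path. The blind forecast that the hydroxy member would have the lower barrier holds: the barrier in electronic energy above the minimum at the reactant end of the path at ωB97M-V/def2-TZVP//B3LYP-D3(BJ)/def2-SVP in the gas phase for the methyl member, 82.0 kcal/mol, is higher than that for the hydroxy member, 72.8 kcal/mol. As to the size of the difference, the blind forecast of 3.0 kcal/mol for the gap by which the hydroxy member would lie below the other, both barriers taken in electronic energy above the minimum at the reactant end of the path at ωB97M-V/def2-TZVP//B3LYP-D3(BJ)/def2-SVP in the gas phase, came out 6.2 kcal/mol too small. Set side by side from one member to the other, the barrier in electronic energy above the minimum at the reactant end of the path at ωB97M-V/def2-TZVP//B3LYP-D3(BJ)/def2-SVP in the gas phase of the hydroxy member lies 9.2 kcal/mol below that of the methyl member.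

The transition states come next, beginning with the one bond that is made. In the optimised structures, C6-C3 at the transition state of the methyl member, 1.73 Å, and that bond at the transition state of the hydroxy member, 1.73 Å, are about the same. On the position along the path, the transition state is central in both members. The question of where the step ends remains: the reaction energy in electronic energy between the minima at the two ends of the path at ωB97M-V/def2-TZVP//B3LYP-D3(BJ)/def2-SVP in the gas phase for the methyl member, 69.7 kcal/mol, is higher than that for the hydroxy member, 63.0 kcal/mol.

The geometries carry energies of their own. The methyl member has a barrier of 86.2 kcal/mol in electronic energy above the minimum at the reactant end of the path at B3LYP-D3(BJ)/def2-SVP in the gas phase for the methyl member. The hydroxy member has a barrier of 76.9 kcal/mol in electronic energy above the minimum at the reactant end of the path at B3LYP-D3(BJ)/def2-SVP in the gas phase for the hydroxy member.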